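Four bonds have to change in `CCC[N@H+:7](C)[BH3-:8].C[CH:5]=[O:4]>>CCC[N:7](C)[BH2:8].C[CH2:5][OH:4]`: H7-O4 forms, H8-C5 forms, H7-N7 breaks and B8-H8 breaks. On the left, `[BH3-:8][N@@H+:7](C)CCC` carries a positive formal charge on N7 and a negative one on B8. N7 holds H7, a methyl group, a propyl group and B8, while B8 holds H8 and two further hydrogens. In `C[CH:5]=[O:4]`, C5 is double-bonded to O4 and carries a methyl group and one hydrogen. So H7 has to travel from N7 to O4, and H8 from B8 to C5. On the right stand the neutral `[BH2:8][N:7](C)CCC`, which has lost both of these hydrogens, and `C[CH2:5][OH:4]`, in which O4 carries the former H7, C5 carries the former H8, and C5-O4 drops to a single bond.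

As drawn, from left to right, this step is a transfer of two hydrogens from an amine borane to a carbonyl group.

How high is the saddle point of this step, and how far does the number differ from one level of theory to another? The saddle point and the minima on both sides were optimised at B3LYP-D3(BJ)/def2-SVP. Two further levels enter as single points on those structures: B3LYP-D3(BJ)/6-31G(d) and PBE0-D3(BJ)/def2-TZVP. The setting, unless another is named: electronic energy, B3LYP-D3(BJ)/def2-SVP, the gas phase, with a barrier measured from the separated molecules.

What happens to the barrier when the basis set alone differs, as it does in B3LYP-D3(BJ)/6-31G(d)? From B3LYP-D3(BJ)/def2-SVP to B3LYP-D3(BJ)/6-31G(d)//B3LYP-D3(BJ)/def2-SVP the barrier, counted from the separated molecules, rises by 2.9 kcal/mol; both barriers are in electronic energy in the gas phase.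

And what happens when functional and basis set both differ, as they do in PBE0-D3(BJ)/def2-TZVP? From B3LYP-D3(BJ)/def2-SVP to PBE0-D3(BJ)/def2-TZVP//B3LYP-D3(BJ)/def2-SVP the barrier, counted from the separated molecules, moves by 0.7 kcal/mol: the two values count as about the same; both barriers are in electronic energy in the gas phase.

Now the barriers themselves, in the same order of levels. The barrier in electronic energy above the separated molecules in the gas phase, always with the saddle point and the minima on both sides as optimised at B3LYP-D3(BJ)/def2-SVP, comes to 1.1 kcal/mol at B3LYP-D3(BJ)/def2-SVP, 4.0 kcal/mol at B3LYP-D3(BJ)/6-31G(d) and 1.8 kcal/mol at PBE0-D3(BJ)/def2-TZVP.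

These barriers start from molecules apart. The two partners also meet in a complex, and the saddle point can be counted from there. How high is it then? From the complex the path faces a barrier of 13.1 kcal/mol above the complex of the two partners, in electronic energy at B3LYP-D3(BJ)/def2-SVP in the gas phase. The third level has a barrier of 11.3 kcal/mol above the complex of the two partners, in electronic energy at PBE0-D3(BJ)/def2-TZVP//B3LYP-D3(BJ)/def2-SVP in the gas phase. What does the choice of starting point amount to at the level of the geometry? Counted from the complex of the two partners the barrier in electronic energy at B3LYP-D3(BJ)/def2-SVP in the gas phase is 12.0 kcal/mol higher than counted from the separated molecules. The depth of the complex is no sharp number here: in a double-zeta basis close partners borrow each other's basis functions, and that lowers both the complex and the transition state by a few kcal/mol against the separated molecules.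

Last, the two sides of the equation: how far apart in energy do the separate, relaxed molecules lie? The calculation arrives at a -18.9 kcal/mol reaction energy between the separate, relaxed molecules of the two sides, in electronic energy at B3LYP-D3(BJ)/def2-SVP in the gas phase. Next in the order of levels stands a -17.3 kcal/mol reaction energy between the separate, relaxed molecules of the two sides, in electronic energy at B3LYP-D3(BJ)/6-31G(d)//B3LYP-D3(BJ)/def2-SVP in the gas phase. The third level has a -19.3 kcal/mol reaction energy between the separate, relaxed molecules of the two sides, in electronic energy at PBE0-D3(BJ)/def2-TZVP//B3LYP-D3(BJ)/def2-SVP in the gas phase.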